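Which bonds have to be made and which broken in `[CH:8]#[N+:7][S-:4].N#CC[N:2]=[CH2:6]>>N#CC[N:2]1[S:4][N:7]=[CH:8][CH2:6]1`?

As drawn, from left to right, this step is a 1,3-dipolar cycloaddition of a nitrile sulfide to an imine. This way round is one of two ways in which these two partners could add; calculation alone does not settle which way such partners take in an experiment.

Which bonds are new on the product side? C8-C6 and S4-N2 form, two new bonds between the two molecules.

Which bonds are gone? No pair of bonded atoms comes apart outright. C6-N2 drops to a single bond, and C8-N7, drawn triple on the left, is drawn double on the right.

What are the molecules? The nitrile sulfide has C8 bonded to N7 and N7 to S4, with a positive formal charge on N7 and a negative one on S4. The imine has N2 double-bonded to the methylene carbon C6. The product is a five-membered ring with no formal charges, its atoms running N2, S4, N7, C8, C6.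

What sits at the reacting atoms? C8 carries one hydrogen, C6 carries two hydrogens, N2 carries a cyanomethyl group, and S4 bears no further atom.

The comparison is of electronic energies in the gas phase; a reaction energy is the difference between the separate, relaxed molecules of the two sides; the geometries come from B3LYP-D3(BJ)/def2-SVP and stay the same at both levels. This step's reaction energy reads -31.9 kcal/mol at B3LYP-D3(BJ)/def2-SVP and -30.5 kcal/mol at B3LYP-D3(BJ)/def2-TZVP, a shift of +1.4 kcal/mol. Over 69 counted steps of this class, the median shift is +5.1 kcal/mol, with eight of ten between +3.6 kcal/mol and +6.6 kcal/mol; this step, not one of those counted, lies under that span. For a further step of this class, the estimate of the reaction energy at B3LYP-D3(BJ)/def2-TZVP is the value at B3LYP-D3(BJ)/def2-SVP plus 5.1 kcal/mol, allowing 1.5 kcal/mol (how far the span above reaches from its median); it is the shift's spread that the margin measures: how near either level comes to the true value is another matter. This step by the rule: -31.9 kcal/mol plus 5.1 kcal/mol comes to -26.8 kcal/mol; the calculation at B3LYP-D3(BJ)/def2-TZVP has -30.5 kcal/mol; 3.7 kcal/mol apart, outside the margin. With the geometries unchanged, a better level, ωB97M-V/def2-TZVP, gives this step a reaction energy of -39.7 kcal/mol.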